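`C[Si](C)(C)[N:2]=[N+:5]=[N-:3].C[CH:1]=[CH2:7]`

Start with the groups you can read off the drawing: a trimethylsilyl group sits on N2 and a methyl group on C1 in `C[Si](C)(C)[N:2]=[N+:5]=[N-:3].C[CH:1]=[CH2:7]>>C[Si](C)(C)[N:2]1[N:5]=[N:3][CH2:7][C@H:1]1C`. The step drawn here, read from left to right, is a 1,3-dipolar cycloaddition of an azide to an alkene. What are the molecules on the left? One is trimethylsilyl azide, a chain of three nitrogens, N2, N5 and N3, with silicon bonded to N2, a formal plus charge on N5 and a formal minus charge on N3. The other is propene: C1 carries the methyl group and one hydrogen, and C7 is a methylene end, double-bonded to C1. And on the right? You have one molecule, a ring of five atoms, three nitrogens and two carbons, with no formal charges. Which bonds are new? N2-C1 forms, joining the silyl-bearing nitrogen to the methyl-bearing carbon, and N3-C7 forms at the methylene end. Which are gone? In the drawing, no bond is gone outright. N2-N5 drops to a single bond, and C1-C7 drops to a single bond. A double bond joins N5 and N3 in the ring. C1 now holds four different partners: methyl, hydrogen, N2 and C7. By reaction energy is meant the difference between the separate, relaxed molecules of the two sides; one set of geometries, optimised at B3LYP-D3(BJ)/def2-SVP, serves both levels; the energies are electronic, in the gas phase. At B3LYP/def2-SVP this step's reaction energy is -14.1 kcal/mol; at B3LYP-D3(BJ)/def2-SVP it is -21.7 kcal/mol; the shift is -7.6 kcal/mol. Among the 636 steps counted for this class, the median shift is -7.5 kcal/mol, with eight of ten between -9.2 kcal/mol and -6.0 kcal/mol; this step is among those counted and lies inside that span. With a further step of this class in hand, its reaction energy at B3LYP/def2-SVP less 7.5 kcal/mol stands for the one at B3LYP-D3(BJ)/def2-SVP, usually to within 1.7 kcal/mol, as far as that span reaches from the median; what the margin covers is the shift's spread among the counted steps, not the error of either level. Applied to this step, the rule turns -14.1 kcal/mol into -21.6 kcal/mol (less 7.5 kcal/mol); the value computed at B3LYP-D3(BJ)/def2-SVP is -21.7 kcal/mol, 0.1 kcal/mol away, inside the margin.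

How often such an estimate holds was counted on some computed cases of the class; for further cases it may hold less often.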